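`O=C[C:7]1([N+:9](=[O:5])[O-:4])CCCCC[CH2:3]1`

C7 carries a formyl group and a nitro group, and its ring neighbour C3 is a methylene carbon bearing H3: `O=C[C:7]1([N+:9](=[O:5])[O-:4])CCCCC[CH2:3]1>>O=C[C:7]1=[CH:3]CCCCC1.[N:9](=[O:5])[OH:4]`. The step drawn here, read from left to right, is a five-centre loss of nitrous acid from a nitroalkane. The reactant is a cycloheptane with both substituents on one ring carbon. The four bonds at C7 run to the formyl carbon, to N9, to C3 and to a ring methylene carbon. The nitro group is drawn with a formal positive charge on N9, a double bond from N9 to O5 and a formal negative charge on O4. The product side holds two neutral molecules. One is a cycloheptene that carries the formyl group on an alkene carbon; the other is nitrous acid, in which N9 bears O5 and O4, and O4 bears the former H3. Two bonds are gone: H3-C3 breaks and C7-N9 breaks. One bond is new: H3-O4 forms, as H3 passes from C3 to O4. C3-C7 rises to a double bond. In the alkene, C7 is bonded to the formyl carbon, C3 and a ring methylene carbon, and C3 to one hydrogen and a ring methylene carbon. Electronic energies in the gas phase are used throughout; a reaction energy is the difference between the separate, relaxed molecules of the two sides; one set of geometries, optimised at B3LYP-D3(BJ)/def2-SVP, serves both levels. At B3LYP-D3(BJ)/def2-SVP this step's reaction energy is 16.2 kcal/mol; at ωB97M-V/def2-TZVP it is 11.8 kcal/mol: a shift of -4.4 kcal/mol. In this class, with 94 steps counted, the same change of level shifts the reaction energy by -5.3 kcal/mol in the median, by -6.1 kcal/mol to -4.4 kcal/mol in eight of ten; this step is among those counted and lies at the upper end of that span. Given a further step of the class, take 5.3 kcal/mol off the value at B3LYP-D3(BJ)/def2-SVP, and the result estimates that step's reaction energy at ωB97M-V/def2-TZVP; 0.9 kcal/mol is the margin, as far as that span reaches from the median; that margin is on the change of level alone. This step by the rule: 16.2 kcal/mol less 5.3 kcal/mol comes to 10.9 kcal/mol, where ωB97M-V/def2-TZVP gives 11.8 kcal/mol; the two values lie 0.9 kcal/mol apart, inside the margin; the rule aside, 4.4 kcal/mol separates the value at B3LYP-D3(BJ)/def2-SVP from the value at ωB97M-V/def2-TZVP.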